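Which bonds are made and broken in the step `C1COC(C/[C:1](=[O+:3]/[O-:9])[CH2:7]C2OCCO2)O1>>C1COC(C/[C:1]([O:3][OH:9])=[CH:7]\C2OCCO2)O1`, and what sits at its reacting atoms? The bond H7-O9 has to form and the bond H7-C7 has to break. The step drawn here, read from left to right, is a 1,4-shift of a hydrogen from the syn alkyl group of a carbonyl oxide to its end oxygen. The reactant `[O-:9][O+:3]=[C:1](CC1OCCO1)[CH2:7]C1OCCO1` has C1 doubly bonded to O3, and O3 singly bonded to the end oxygen O9; O3 carries a positive formal charge and O9 a negative one. C1 bears two alkyl groups of the same constitution, each a methylene carbon joined to a dioxolane ring, a ring of five atoms with three carbons and two oxygens. The methylene carbon is attached to the ring carbon that stands between the two ring oxygens. C7 is the methylene carbon of one of these groups, and it bears two hydrogens, of which H7 is the one that moves. The atoms C7, C1, O3 and O9 form an open chain of four, with H7 at one end of it on C7 and the anionic oxygen O9 at the other. In the product `[OH:9][O:3]/[C:1](=[CH:7]/C1OCCO1)CC1OCCO1`, C7-C1 rises to a double bond and C1-O3 drops to a single bond. The formal charges are gone, C1 now bears a hydroperoxide group ending in O9 and H7, and C7 bears one hydrogen and its dioxolane ring. Gas phase, electronic energies, barriers from the reactant at its lowest located minimum; the geometries come from B3LYP-D3(BJ)/def2-SVP. -0.8 kcal/mol: by so much this step's barrier moves from M06-2X/def2-TZVP, 14.2 kcal/mol, to ωB97M-V/def2-TZVP, 13.4 kcal/mol. Of its class 52 steps are computed alike: for them that move has a median of -1.0 kcal/mol, and eight of ten lie between -1.2 kcal/mol and -0.7 kcal/mol: this step lies inside that span. The barrier at ωB97M-V/def2-TZVP of a next step computed alike is estimated by its barrier at M06-2X/def2-TZVP with the class's median added, give or take 0.3 kcal/mol: in the class itself that held for eight of ten or more of the steps. This step's own barriers, 14.2 kcal/mol at M06-2X/def2-TZVP and 13.4 kcal/mol at ωB97M-V/def2-TZVP, differ by 0.8 kcal/mol; adding the median gives 13.2 kcal/mol and leaves 0.2 kcal/mol: within the allowance. This step is itself among the 52 steps counted.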